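When you say "the barrier" of this step, which number do you mean?

Let us start with the drawing: `COC[C:4]#[N+:3][CH-:1]/[C:8](C1CC1)=[N:7]/C>>COC[c:4]1[n:7](C)[c:8](C2CC2)[cH:1][n:3]1`. On the left, C4 carries a methoxymethyl group and is triply bonded to N3, which bears the positive charge. N3 is joined to C1, a carbon with one hydrogen and the negative charge. C1 is joined to C8, which carries the cyclopropyl group and is double-bonded to N7, and N7 carries a methyl group. On the right, C4-N7 is the new bond. C1-C8 rises to a double bond, C8-N7 drops to a single bond, and N3-C4 drops from a triple to a double bond. The ring on the right has five atoms.

As drawn, from left to right, this step is a ring closure of a C-imidoyl nitrile ylide to an imidazole.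

Three questions are open. How high does the saddle point stand? Does the answer move with the kind of energy? From which point does the count begin?

For everything below, unless the sentence names something else, read every energy as electronic energy at ωB97M-V/def2-TZVP on geometries from B3LYP-D3(BJ)/def2-SVP in the gas phase and every barrier as measured from the reactant at its lowest located minimum. The bare electronic energy gives a barrier that comes to 1.3 kcal/mol above the reactant at its lowest located minimum, in electronic energy at ωB97M-V/def2-TZVP//B3LYP-D3(BJ)/def2-SVP in the gas phase.

Now walk along the kinds of energy, one rung at a time. The next rung carries a barrier that comes to 1.0 kcal/mol above the reactant at its lowest located minimum, in electronic energy with zero-point energy at ωB97M-V/def2-TZVP//B3LYP-D3(BJ)/def2-SVP in the gas phase. Beyond that lies a barrier that comes to 0.6 kcal/mol above the reactant at its lowest located minimum, in enthalpy at ωB97M-V/def2-TZVP//B3LYP-D3(BJ)/def2-SVP in the gas phase. The following rung is a barrier that comes to 1.4 kcal/mol above the reactant at its lowest located minimum, in free energy (harmonic, 1 atm) at ωB97M-V/def2-TZVP//B3LYP-D3(BJ)/def2-SVP in the gas phase. Treat the low modes differently and you have a barrier that comes to 1.3 kcal/mol above the reactant at its lowest located minimum, in free energy (low modes after Grimme, 1 atm) at ωB97M-V/def2-TZVP//B3LYP-D3(BJ)/def2-SVP in the gas phase.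

One choice remains. For a dissolved species, the standard state is the concentration to which its free energy is referred. Changing that reference gives a barrier that comes to 1.4 kcal/mol above the reactant at its lowest located minimum, in free energy (harmonic, 1 M) at ωB97M-V/def2-TZVP//B3LYP-D3(BJ)/def2-SVP in the gas phase. With the low modes treated the other way as well, the figure is a barrier that comes to 1.3 kcal/mol above the reactant at its lowest located minimum, in free energy (low modes after Grimme, 1 M) at ωB97M-V/def2-TZVP//B3LYP-D3(BJ)/def2-SVP in the gas phase.

Up to now, every count has begun at the lowest minimum of the reactant. The minimum at the reactant end of the path is a second starting point. Counted from there, the calculation has a barrier that comes to 1.5 kcal/mol above the minimum at the reactant end of the path, in electronic energy at ωB97M-V/def2-TZVP//B3LYP-D3(BJ)/def2-SVP in the gas phase.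

Where does the step lead? The step shows a -64.4 kcal/mol reaction energy between the minima at the two ends of the path, in electronic energy at ωB97M-V/def2-TZVP//B3LYP-D3(BJ)/def2-SVP in the gas phase. It also shows a -57.4 kcal/mol reaction energy between the minima at the two ends of the path, in electronic energy at B3LYP-D3(BJ)/def2-SVP in the gas phase.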